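`C[N+:6]([B-:2](F)(F)[CH2:1][C:4](c1c(F)c(F)c(F)c(F)c1F)=[CH2:3])=[CH2:7]`

Start with the ring of six atoms in which the bonds change, C1, B2, N6, C7, C3 and C4, and read it off the drawn step: `C[N+:6]([B-:2](F)(F)[CH2:1][C:4](c1c(F)c(F)c(F)c(F)c1F)=[CH2:3])=[CH2:7]>>C[N:6]([B:2](F)F)[CH2:7][CH2:3][C:4](c1c(F)c(F)c(F)c(F)c1F)=[CH2:1]`. As drawn, from left to right, this step is a transfer of the allyl group from boron to the imine carbon within the adduct of an allylborane with an imine, over a ring of six, giving an aminoborane.

What must happen in that ring? C3-C7 forms and C1-B2 breaks. C4-C1 rises to a double bond. C3-C4 drops to a single bond, and so does N6-C7. B2-N6 is drawn single on both sides, and the drawing alone leaves its fate open. Around the ring, C4 bears the pentafluorophenyl group, B2 bears two fluorine atoms and N6 bears a methyl group. The reactant is drawn with a formal positive charge on N6 and a formal negative charge on B2; the product is drawn with neither.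

Two things have to be known about the saddle point: how long the two key bonds are, and how much of their change has happened. The optimised structure has 2.09 Å for C3-C7 and 1.79 Å for C1-B2 at the transition state. A distance needs a yardstick, and the ends of the path supply one, with C3-C7 measuring 1.55 Å at the product end of the path and C1-B2 measuring 1.64 Å at the reactant end of the path.

Bond orders are the second measure. The bond orders are of Wiberg's kind, in the IAO basis and the charges are IAO charges, at B3LYP-D3(BJ)/def2-SVP. In the calculation, C3-C7 has made 44% of its change in bond order at the transition state, and C1-B2 has made 29% of its change in bond order. Where does that place the saddle point between reactant and product? On average the two forming and breaking bonds stand at 36% of their change in bond order, and the saddle point is early.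

What of the remaining bonds of the ring? On the carbon side, the transition state has C4-C1 with a bond order of 1.26 at the transition state and C3-C4 with a bond order of 1.43. On the nitrogen side, it has N6-C7 with a bond order of 1.42 and B2-N6 with a bond order of 0.85.

Does charge move at the carbon ends of the two key bonds? C7 has -0.05 e on C7 at the reactant end of the path, then -0.10 e on C7 at the transition state. For the carbon leaving boron, the calculation has -0.41 e on C1 at the reactant end of the path, then -0.37 e on C1 at the transition state.

Only now comes the question of height. Energies are given in electronic energy at ωB97M-V/def2-TZVP//B3LYP-D3(BJ)/def2-SVP in the gas phase and a barrier is counted from the reactant at its lowest located minimum, unless something else is named. The climb to the saddle point comes out as a barrier of 11.1 kcal/mol above the reactant at its lowest located minimum, in electronic energy at ωB97M-V/def2-TZVP//B3LYP-D3(BJ)/def2-SVP in the gas phase. Where does the step end? It ends at the aminoborane `C=C(CCN(C)B(F)F)c1c(F)c(F)c(F)c(F)c1F`, with a -23.2 kcal/mol reaction energy between the reactant and the product, each at its lowest located minimum, in electronic energy at ωB97M-V/def2-TZVP//B3LYP-D3(BJ)/def2-SVP in the gas phase.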